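Start with the reaction as drawn, and keep your eye on the sulfur: `C[C:1]1=[CH:7][CH2:3][S:5](=O)(=O)[CH2:8][CH:6]=[C:9]1c1ccccc1Cl>>C/[C:1]([CH:7]=[CH2:3])=[C:9](\c1ccccc1Cl)[CH:6]=[CH2:8].O=[S:5]=O`. What sits on and next to the reacting atoms? S5 carries two doubly bonded oxygens and stands in a seven-membered ring between two methylene carbons, C3 and C8. Each of those methylene carbons has an alkene carbon bearing one hydrogen as its neighbour: C7 beside C3, and C6 beside C8. What closes the ring on the far side from sulfur? Two substituted alkene carbons, joined to each other by a single bond: C1 with its methyl group and C9 with its ortho-chlorophenyl group. On that aryl ring, the chlorine stands on the carbon next to the one bonded to C9.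

As drawn, from left to right, this step is a cheletropic loss of sulfur dioxide from a 2,7-dihydrothiepine 1,1-dioxide to a hexa-1,3,5-triene whose middle double bond is cis along the chain. In the triene that forms, the chain runs cis through the middle double bond, so the two other groups on that bond, one of them a methyl group, stand cis to each other; whether the bond is labelled E or Z depends only on the priority ranks of its groups.

Which bonds have to go? Two break, C3-S5 and C8-S5, and these are the only two drawn links between sulfur and carbon. S5 ends as sulfur dioxide, bonded to its two oxygens alone. What happens to the double bonds of the ring? Read them off the right-hand side. C3-C7 rises to a double bond, and C6-C8 rises to a double bond. C1-C9 rises to a double bond as well. C7-C1 drops to a single bond, and C9-C6 drops to a single bond. What is new in the organic product? The ring is gone, and an open chain of six carbons runs from C3 to C8, with a methylene group at each end.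

One level throughout, B3LYP-D3(BJ)/def2-SVP, geometries and harmonic frequencies included; 298.15 K, an ideal gas at 1 atm; in this class one molecule passes through the saddle point; each barrier is taken from the reactant at its lowest located minimum. A free energy of activation holds more than the electronic barrier: the changes in zero-point energy and thermal enthalpy, and the entropy change times minus the temperature. In electronic energy the barrier is 22.6 kcal/mol, in free energy 18.2 kcal/mol: this step's correction comes to -4.4 kcal/mol. Among 109 steps of this class the correction runs from -4.7 kcal/mol to -3.1 kcal/mol in four cases of five, with -4.0 kcal/mol as its median; the step told here lies inside that range. On a further step of the class take 4.0 kcal/mol off the electronic barrier and keep a margin of 0.9 kcal/mol: that held in at least four of five counted steps. Here: 18.6 kcal/mol with the median correction, 18.2 kcal/mol by the calculation: 0.4 kcal/mol apart, inside the margin. With the geometries unchanged, a better level, ωB97M-V/def2-TZVP, gives this step an electronic barrier of 39.5 kcal/mol.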